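I start with what is drawn. The diene is `CC(=O)O/[CH:1]=[CH:5]/[CH:9]=[CH2:6]`. C1 carries the oxygen of an acetate ester, and C6 is a plain methylene end. The other molecule is `NC(=O)[CH:3]=[CH2:8]`. Its C3 carries a primary amide group, and C8 is a methylene end. The product is `CC(=O)O[C@@H:1]1[CH:5]=[CH:9][CH2:6][C@@H:3](C(N)=O)[CH2:8]1`, a ring of six atoms.

Now the bonds. C6-C3 forms. C1-C8 forms. C9-C5 rises to a double bond. C6-C9 drops to a single bond, C5-C1 drops to a single bond, and C3-C8 drops to a single bond. At the transition state the reacting atoms form a ring of six atoms, in the exo arrangement, with the amide carbonyl s-cis to the C3-C8 double bond.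

How high should the climb be? The forecaster reasoned that the ester oxygen on the diene pushes electrons in. It reasoned that the amide carbonyl on the alkene pulls them out. The barrier was expected to lie a little below that of unsubstituted partners, and the forecaster thought that this pairing of the two groups helps. For the reaction energy the forecaster argued from the trade of two pi bonds for two sigma bonds. It expected a strongly exothermic step, and it thought that the substituents would take something back through lost conjugation.

Before any energy I fix my convention: unless something else is named, an energy here is an electronic energy at ωB97M-V/def2-TZVP on geometries from B3LYP-D3(BJ)/def2-SVP in the gas phase, and a barrier is counted from the separated molecules.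

For this saddle point I get a barrier of 19.0 kcal/mol in electronic energy above the separated molecules at ωB97M-V/def2-TZVP//B3LYP-D3(BJ)/def2-SVP in the gas phase. On the height of the climb: the blind forecast of 21.5 kcal/mol for the barrier in electronic energy above the separated molecules at ωB97M-V/def2-TZVP//B3LYP-D3(BJ)/def2-SVP in the gas phase came out 2.5 kcal/mol too high.

The other side of the step shows a reaction energy in electronic energy between the separate, relaxed molecules of the two sides at ωB97M-V/def2-TZVP//B3LYP-D3(BJ)/def2-SVP in the gas phase that comes to -48.3 kcal/mol. The blind forecast of -40.0 kcal/mol for the reaction energy in electronic energy between the separate, relaxed molecules of the two sides at ωB97M-V/def2-TZVP//B3LYP-D3(BJ)/def2-SVP in the gas phase came out 8.3 kcal/mol too high.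

That was one way of counting. From where else can I count? The two partners form a complex on the way in. From that zero the same saddle point has a barrier of 17.8 kcal/mol in electronic energy above the complex of the two partners at ωB97M-V/def2-TZVP//B3LYP-D3(BJ)/def2-SVP in the gas phase.

I also look at the two zeros at the level of the geometry itself, where the barrier in electronic energy at B3LYP-D3(BJ)/def2-SVP in the gas phase counted from the complex of the two partners and that counted from the separated molecules lie 1.0 kcal/mol apart, which counts as about the same. The depth of the complex is no sharp number here: in a double-zeta basis close partners borrow each other's basis functions, and that lowers both the complex and the transition state by a few kcal/mol against the separated molecules.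

Next I keep the geometries and change the level. Side by side, the barrier in electronic energy above the separated molecules in the gas phase, always with the saddle point and the minima on both sides as optimised at B3LYP-D3(BJ)/def2-SVP, comes to 12.7 kcal/mol at B3LYP-D3(BJ)/def2-SVP, 11.0 kcal/mol at PBE0-D3(BJ)/def2-SVP, 14.1 kcal/mol at PBE0-D3(BJ)/def2-TZVP, 20.4 kcal/mol at ωB97X-D/def2-TZVP and 19.0 kcal/mol at ωB97M-V/def2-TZVP.

I go through the shifts against the geometry's own level one at a time. With the basis kept, going from B3LYP-D3(BJ)/def2-SVP to PBE0-D3(BJ)/def2-SVP//B3LYP-D3(BJ)/def2-SVP, in electronic energy in the gas phase, lowers the barrier, counted from the separated molecules, by 1.7 kcal/mol. Next, going from B3LYP-D3(BJ)/def2-SVP to PBE0-D3(BJ)/def2-TZVP//B3LYP-D3(BJ)/def2-SVP, in electronic energy in the gas phase, raises the barrier, counted from the separated molecules, by 1.4 kcal/mol. Then, going from B3LYP-D3(BJ)/def2-SVP to ωB97X-D/def2-TZVP//B3LYP-D3(BJ)/def2-SVP, in electronic energy in the gas phase, raises the barrier, counted from the separated molecules, by 7.7 kcal/mol.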